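Look at what sits on the reacting atoms in `O=c1o[cH:8][cH:5][cH:1][cH:9]1.CS(=O)(=O)[C:2](C)=[CH2:3]>>CS(=O)(=O)[C@:2]1(C)[C@H:9]2C(=O)O[C@H:8]([CH:5]=[CH:1]2)[CH2:3]1`. On the ring, C8 is bonded to the ring oxygen and C9 to the carbonyl carbon, with C5 and C1 as the two ring carbons between them. On the other partner, C2 carries a methyl group and a methylsulfonyl group, and C3 is a bare methylene end. Two new bonds form, C9-C2 and C8-C3. C1-C5 rises to a double bond, while C5-C8, C9-C1 and C2-C3 drop to single bonds. The ring oxygen and the carbonyl carbon end up as a bridge between C8 and C9.

As drawn, from left to right, this step is a Diels-Alder reaction of a 2-pyrone with an alkene.

The forecaster reasoned that the ring oxygen would make C8 the nucleophilic end of the diene (a mistake, since that oxygen makes the far end, C9, the nucleophilic one) and that the sulfonyl group would make C3 the electrophilic end of the alkene. It concluded that C8 and C3 should pair up and that C8-C3 would change before C9-C2. It expected C9-C2 to stay behind because a quaternary carbon bearing the sulfonyl group would be forming at C2. It expected a single stage with no charged intermediate, because the gas phase would offer no stabilisation of separated charge. It argued that the ring would have to give up some of its stability and that this should push the barrier above that of a simple diene with a monosubstituted alkene. It guessed a definite figure for that barrier. It expected the transition state to be central.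

Now for the path itself, where unless something else is named, barriers are counted from the complex of the two partners and given in electronic energy, in the gas phase, at B3LYP-D3(BJ)/def2-SVP. The bond orders are of Wiberg's kind, in the IAO basis and the charges are IAO charges. Watch C8 and C3, and C9 and C2: at 4% of the stretch of the path in which the bonds change, the electronic energy at B3LYP-D3(BJ)/def2-SVP in the gas phase is 10.2 kcal/mol above the complex of the two partners, with C9-C2 at 2.74 Å (bond order 0.05), C8-C3 at 2.56 Å (0.07).

Where does the transition state lie? The transition state is reached at 46% of the stretch of the path in which the bonds change. As to its position by bond change, the blind forecast that the transition state would be central holds: judged by how far the bond changes have come at the transition state, 41% on average (under 40% early, over 60% late), the transition state is central; the per cent of the stretch says where it lies on the way, which is another measure.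

How many stages does the path have? The blind forecast that the path would run in one stage holds: the path has a single stage.

How high is the pass? One figure is a barrier that comes to 25.5 kcal/mol above the complex of the two partners, in electronic energy at ωB97M-V/def2-TZVP//B3LYP-D3(BJ)/def2-SVP in the gas phase. The other is a barrier that comes to 22.8 kcal/mol above the complex of the two partners, in electronic energy at B3LYP-D3(BJ)/def2-SVP in the gas phase. The blind forecast of 24.0 kcal/mol for the barrier in electronic energy above the complex of the two partners at B3LYP-D3(BJ)/def2-SVP in the gas phase turned out 1.2 kcal/mol too high, which counts as a hit.

Do C8-C3 and C9-C2 change together or one after the other? The blind forecast that C8-C3 would change before C9-C2 along the path has the numbers leaning in its favour: they put C8-C3 ahead, though not by enough on every measure for a firm call.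

Back to the same four atoms, C8 and C3, C9 and C2: at 50% of the stretch of the path in which the bonds change, the electronic energy at B3LYP-D3(BJ)/def2-SVP in the gas phase is 22.4 kcal/mol above the complex of the two partners, with C9-C2 at 2.29 Å (bond order 0.38), C8-C3 at 2.02 Å (0.53).

The path goes on beyond the point at 50% of that stretch: the energy there is still 38.2 kcal/mol above the minimum at the product end of the path. The calculation gives a reaction energy of -15.8 kcal/mol between the minima at the two ends of the path, in electronic energy at B3LYP-D3(BJ)/def2-SVP in the gas phase.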